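`c1ccc(-c2cccc[n:4]2)cc1.[CH2:3]1[O:1][O:9]1`

Bonds to make and break, by label: N4-O1 to make, O1-O9 and O1-C3 to break, in `c1ccc(-c2cccc[n:4]2)cc1.[CH2:3]1[O:1][O:9]1>>c1ccc(-c2cccc[n+:4]2[O-:1])cc1.[CH2:3]=[O:9]`. The step drawn here, read from left to right, is an oxidation of a pyridine at nitrogen to its N-oxide by a dioxirane. Note to self, start with the two partners. The pyridine partner `c1ccc(-c2cccc[n:4]2)cc1` is a six-membered ring with one nitrogen, N4, and a phenyl group on a ring carbon directly bonded to N4. N4 has two ring carbons as its neighbours, with no hydrogen on it and no formal charge. Its other neighbour is a ring carbon bearing one hydrogen. The dioxirane `[CH2:3]1[O:1][O:9]1` is a three-membered ring of C3, O1 and O9. Here O1 and O9 are bonded to each other, and each is bonded to C3. C3 is a methylene carbon with two hydrogens and no other substituent, and neither oxygen has a formal charge. The two oxygens have different jobs, so keep the labels straight: O1 is the one that ends up on N4, and O9 stays on C3. Two bonds break, O1-O9 and O1-C3, and both belong to the three-membered ring, which is gone in the products. New on the pyridine side is the N4-O1 bond, with a formal plus charge on N4 and a formal minus charge on O1, which has N4 as its single bonding partner: `[O-][n+]1ccccc1-c1ccccc1`. On the other side, O9-C3 rises to a double bond, giving formaldehyde, `C=O`. The geometries come from B3LYP-D3(BJ)/def2-SVP; the barriers, electronic energies in the gas phase, count from the separated molecules. The barrier of this step: 8.9 kcal/mol at B3LYP-D3(BJ)/def2-SVP; 19.7 kcal/mol at ωB97M-V/def2-TZVP; the move, +10.8 kcal/mol. The moves of 33 steps computed alike in its class have the median +11.1 kcal/mol; eight of ten of those steps lie between +10.6 kcal/mol and +11.9 kcal/mol: this step lies inside that span. Take what B3LYP-D3(BJ)/def2-SVP gives for the barrier of a next step computed alike, add the class's median, and the result estimates the ωB97M-V/def2-TZVP barrier within an allowance of 0.8 kcal/mol: eight of ten or more of the counted steps lay inside. Taken as it is, this step's barrier at B3LYP-D3(BJ)/def2-SVP misses the one at ωB97M-V/def2-TZVP by 10.8 kcal/mol; adding the median gives 20.0 kcal/mol and leaves 0.3 kcal/mol: within the allowance. This step is not among the 33 steps counted.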